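A: Start from the drawing, `C/[C:3](N)=[C:2](N)/[CH:6]=[CH:9]/N`. C3 carries a methyl group and an amino group, C2 carries an amino group, C6 has only a hydrogen, and C9 has a hydrogen and an amino group. The four carbons make a chain with two double bonds.

B: And the product, `C[C:3]1(N)[CH:9](N)[CH:6]=[C:2]1N`?

A: A ring of four carbons. C3-C9 forms. C2-C3 drops to a single bond, C2-C6 rises to a double bond, and C6-C9 drops to a single bond. C3 ends up with four non-hydrogen neighbours.

B: What would one expect from that alone?

A: The forecaster reasoned that the two chain ends would twist in the same sense while the double bonds shift in one continuous motion. It expected no intermediate, so the path should run in one stage.

B: And the position of the transition state?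

A: The forecaster judged that closing an open chain to a small ring should cost energy. It inferred that the transition state should then look like the ring, so it guessed late.

B: The height?

A: The forecaster thought the closure of an unsubstituted chain would be very costly. It expected the amino groups at the chain ends to bring the barrier down, and it thought the fully substituted C3 would work against that.

B: Then conventions before anything else.

A: For the energies, the level is B3LYP-D3(BJ)/def2-SVP in the gas phase and the energies are given in electronic energy, unless something else is named; a barrier is counted from the minimum at the reactant end of the path. For the bonds, bond orders are Wiberg bond orders in the IAO basis.

B: Where do C3 and C9 stand at the start of the stretch?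

A: The calculation gives this for the two ends: 2% into the stretch of the path in which the bonds change, the electronic energy at B3LYP-D3(BJ)/def2-SVP in the gas phase stands at 24.4 kcal/mol above the minimum at the reactant end of the path; C3-C9 is 2.60 Å long (bond order 0.11).

B: Next I would look for the top.

A: On its place, the transition state lies at 48% of the stretch of the path in which the bonds change. The calculation gives for the climb a barrier of 37.9 kcal/mol in electronic energy above the minimum at the reactant end of the path at B3LYP-D3(BJ)/def2-SVP in the gas phase. On the same geometries the second level gives a barrier of 38.2 kcal/mol in electronic energy above the minimum at the reactant end of the path at ωB97M-V/def2-TZVP//B3LYP-D3(BJ)/def2-SVP in the gas phase.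

B: How does the guessed height compare?

A: On that count, the blind forecast of 40.0 kcal/mol for the barrier in electronic energy above the minimum at the reactant end of the path at B3LYP-D3(BJ)/def2-SVP in the gas phase came out 2.1 kcal/mol too high.

B: And the position?

A: Here the blind forecast that the transition state would be late does not hold: judged by how far the bond changes have come, the transition state is central.

B: Beyond the top, look at the new bond again.

A: On the product side, 75% into the stretch of the path in which the bonds change, the electronic energy at B3LYP-D3(BJ)/def2-SVP in the gas phase stands at 30.8 kcal/mol above the minimum at the reactant end of the path; C3-C9 is 1.89 Å long (bond order 0.74).

B: Is there any second event along the way?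

A: On the shape of the path, the blind forecast that the path would run in one stage holds: the path runs in one stage.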